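`C[C:5]([CH-:1][N+:7](c1ccncc1)=[CH2:3])=[C:9](C)[CH3:10]`

One bond has to be made, H10-C3, and one broken, H10-C10, in `C[C:5]([CH-:1][N+:7](c1ccncc1)=[CH2:3])=[C:9](C)[CH3:10]>>C/[C:5](=[CH:1]/[N:7](c1ccncc1)[CH3:3])[C:9](C)=[CH2:10]`. The step drawn here, read from left to right, is a [1,6] shift of hydrogen from a methyl group, cis to the dipole on the far carbon of the vinyl group, to the methylene end of a vinyl azomethine ylide, giving an N-methyl-1-aminodiene. The reactant is neutral overall but carries separated formal charges: N7 holds the plus charge and is double-bonded to the methylene carbon C3, while C1, bearing one hydrogen, holds the minus charge. N7 also bears a pyridine ring, joined through the ring carbon opposite the ring nitrogen. C1 is attached to C5, which bears a methyl group and is double-bonded to C9. C9 bears a further methyl group besides C10, the methyl carbon that holds H10. The product has no formal charges. H10 passes from C10 to C3, and C3 becomes the methyl group on N7, now an uncharged amine nitrogen. N7-C3 drops to a single bond. C5-C1 rises to a double bond, and C9-C5 drops to a single bond. C10-C9 rises to a double bond, with C10 now a terminal methylene carbon. In the drawn product, N7 and C9 stand cis across C5-C1. Reaction energies are differences between the reactant and the product, each at its lowest located minimum; both levels are run on one set of geometries, from B3LYP-D3(BJ)/def2-SVP; the comparison is of electronic energies in the gas phase. For this step the calculation gives a reaction energy of -30.9 kcal/mol at B3LYP-D3(BJ)/def2-SVP and of -35.5 kcal/mol at ωB97M-V/def2-TZVP; the shift is -4.6 kcal/mol. In this class, with 127 steps counted, the median shift is -4.5 kcal/mol and eight of ten fall between -5.7 kcal/mol and -3.3 kcal/mol; this step is among those counted and lies inside that span. With a further step of this class in hand, its reaction energy at B3LYP-D3(BJ)/def2-SVP less 4.5 kcal/mol stands for the one at ωB97M-V/def2-TZVP; 1.2 kcal/mol is the margin, that span's farthest reach from its median; the margin is on the shift between the two levels alone, not on how accurate either level is. For this step the rule yields -30.9 kcal/mol less 4.5 kcal/mol, that is -35.4 kcal/mol; at ωB97M-V/def2-TZVP the calculation gives -35.5 kcal/mol, a gap of 0.1 kcal/mol, inside the margin; the rule aside, 4.6 kcal/mol separates the value at B3LYP-D3(BJ)/def2-SVP from the value at ωB97M-V/def2-TZVP.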